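`[N-:9]=[N+:1]=[O:4].CN(C)C(=O)[CH:3]=[C:2](C)C>>CN(C)C(=O)[C@H:3]1[N:9]=[N:1][O:4][C:2]1(C)C`

`[N-:9]=[N+:1]=[O:4].CCOC(=O)[CH:3]=[C:2](C)C>>CCOC(=O)[C@H:3]1[N:9]=[N:1][O:4][C:2]1(C)C`

One class holds both reactions shown: taken from left to right as drawn, either one is a 1,3-dipolar cycloaddition of nitrous oxide to an alkene.

The two reactions differ in one group on C3: the dimethylcarbamoyl member carries a dimethylcarbamoyl group there, the ethoxycarbonyl member an ethoxycarbonyl group. In each, a carbonyl carbon is bonded to C3; its other neighbour is a nitrogen with two methyl groups in the dimethylcarbamoyl member and an oxygen with an ethyl group in the ethoxycarbonyl member. The left-hand side of each reaction holds two separate molecules: nitrous oxide, a chain of N9, N1 and O4 with a negative formal charge on N9 and a positive one on N1, and an alkene with the double bond C2-C3, where C2 bears two methyl groups and C3 bears one hydrogen and the varied group. The right-hand side holds one molecule, a five-membered ring of C2, C3, N9, N1 and O4. Two bonds form, O4-C2 and N9-C3, and these close the ring. C2-C3 drops to a single bond, and O4-N1 drops to a single bond. The formal charges are absent from the right-hand side. The varied group sits directly on C3, an atom whose bonds change: on the left-hand side on a carbon of the double bond, on the right-hand side on the ring carbon bonded to N9 and C2. The nitrogen or oxygen that tells the two groups apart is bonded to the carbonyl carbon, one atom removed from C3.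

For both members the reaction energy is taken between the separate, relaxed molecules of the two sides, right-hand side less left-hand side; a difference of 1.0 kcal/mol or less is too close to call; above that, the lower reaction energy is the more negative or less positive one; reactants and products keep the structures optimised at B3LYP-D3(BJ)/def2-SVP, where their harmonic frequencies are computed as well; neither the level nor the medium changes: each number is a reaction energy at B3LYP-D3(BJ)/def2-SVP in the gas phase; in the free energies the temperature is 298.15 K and each molecule is an ideal gas at 1 atm; a product that is one molecule has less free motion than the two reactants had, and only the free energy counts that loss of entropy.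

The reaction energies in electronic energy are -6.2 kcal/mol (the dimethylcarbamoyl member) and -3.1 kcal/mol (the ethoxycarbonyl member): the dimethylcarbamoyl member is lower in reaction energy by 3.1 kcal/mol.

In free energy the reaction energy of the dimethylcarbamoyl member is 9.6 kcal/mol and that of the ethoxycarbonyl member 11.6 kcal/mol: a difference of 2.0 kcal/mol, and the dimethylcarbamoyl member lies lower.

The ethoxycarbonyl member's reaction energy less the dimethylcarbamoyl member's equals the energy of an exchange on paper, in which the ethoxycarbonyl member's reaction runs forwards and the dimethylcarbamoyl member's backwards.

On going from electronic energy to free energy the reaction energy of the dimethylcarbamoyl member shifts by +15.8 kcal/mol, the one of the ethoxycarbonyl member by +14.7 kcal/mol; the difference between the two changes by 1.1 kcal/mol, from +3.1 kcal/mol to +2.0 kcal/mol.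

Within the class (242 counted pairs from 211 reactions), 0.4 kcal/mol is the median size of a difference's change, 14.5 kcal/mol that of a reaction energy's shift; in eight pairs out of ten the change is 0.9 kcal/mol or less; a lower member is named in electronic energy in 177 pairs; in free energy that member stays lower in 162, gives way in none, and the call is too close in 15; the pairs counted for the class include this pair.

For one more pair from the class, no correction is applied: the difference in electronic energy is taken over in free energy, and eight times out of ten that misses by 0.9 kcal/mol or less; in 162 of the 177 ranked pairs the lower member stays the same; a difference changes by 0.4 kcal/mol in the median, a reaction energy on its own shifts by 14.5 kcal/mol: at least twice as much; what is measured is the change of the kind of energy, not the error of the harmonic treatment.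

This pair: a change of 1.1 kcal/mol in the difference, outside the 0.9 kcal/mol that covers eight pairs in ten; in electronic energy as in free energy, the lower reaction energy belongs to the dimethylcarbamoyl member.

How often such an estimate holds was counted on some computed cases of the class; for further cases it may hold less often.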